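Which bonds change in the step `[O:2]=[CH:7]c1ccc(cc1)N1CCN(CC1)C(c1cc([nH]c(=O)[nH]1)=O)=O.N12C(CCC2)=NN(c2c(cc(C)cc2C)C)[C:9]1.CO>>Cc1cc(C)cc(C)c1-[n+]1nc2n([c:9]1[C@@H:7]([O-:2])c1ccc(cc1)N1CCN(C(c3[nH]c(=O)[nH]c(=O)c3)=O)CC1)CCC2.CO`, what does its transition state look like, and how high is its barrier?

The bond to be made is C7-C9, between the aldehyde carbon C7 of the substrate and the carbene carbon C9 of the mesityltriazolylidene. O2-C7 is not broken: it becomes single. What happens here is an addition of an N-heterocyclic carbene to an aldehyde, with methanol beside the oxygen. C7 carries its hydrogen and a benzene ring. Opposite C7, that ring bears a piperazine nitrogen, and the other piperazine nitrogen carries an amide carbonyl joined to a pyrimidinedione ring. The mesityltriazolylidene has a five-membered ring with three nitrogens, fused to a second five-membered ring. C9 lies between two of those nitrogens: one carries the mesityl group, with methyl groups on both ring positions next to its point of attachment, and the other also belongs to the fused ring. In the product, C7 bears O2, its hydrogen, the benzene ring and C9; O2 has a formal negative charge, and the mesityl-bearing nitrogen a formal positive charge.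

Throughout, the bond orders are of Wiberg's kind, taken from GFN2-xTB. How long is C7-C9 at the saddle, and what are the bond orders of C7-C9 and O2-C7 there? The computed structure has C7-C9 measuring 2.04 Å at the transition state. It carries a C7-C9 bond order of 0.39 beside an O2-C7 bond order of 1.54. Against this stands a C7-C9 distance of 1.53 Å at the end of the path.

How large is the barrier, and where does the step finish? For the energies, the measure is gas-phase free energy (Grimme's treatment of low modes, 1 atm and 298 K), from the minimum on the reactant side; in that minimum the molecules form a single complex. The origin of both energies and geometries is a neural network potential named OrbMol v2. The potential mimics ωB97M-V with def2-TZVPD. A small network taught on related steps at the potential's target DFT level corrected the electronic energies. The calculation puts the step at an activation barrier of 8.5 kcal/mol. The two sides are separated by an energy change of 0.2 kcal/mol, between the minima at either end, where the products remain together as one complex. The start is one located arrangement of the partners, in one conformer, which need not be the lowest. The drawing leaves out a hydrogen bond from a hydroxyl hydrogen of the methanol to O2, present at all three points. Thermal terms stem from the uncorrected potential.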